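What happens in this step, and what does its barrier come to when the energy is calculated two ways?

Let us begin with the drawing: `C[C:7](=[CH2:8])[O:2][CH2:9]/[CH:4]=[CH:5]/C(=O)C(F)(F)F>>C[C:7]([CH2:8][C@@H:5](C(=O)C(F)(F)F)[CH:4]=[CH2:9])=[O:2]`. The step drawn here, read from left to right, is a Claisen-type [3,3]-sigmatropic rearrangement of an allyl vinyl or allyl aryl ether, sulfide or amine.

Look at what stands on the reacting atoms. C7 carries a methyl group and O2, and it is doubly bonded to C8, a bare methylene end. O2 links C7 to C9, a second methylene, and C9 is joined to C4. C4 and C5 share a double bond, drawn trans, and each of them bears one hydrogen. On C5 sits the trifluoroacetyl group, a ketone carbonyl bearing a trifluoromethyl group. The reactant is an open chain, an ether whose oxygen O2 joins a vinyl part, C8 and C7, to an allyl part, C9, C4 and C5.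

Now take the changes one bond at a time. C8-C5 forms, and this new carbon-carbon bond joins the vinyl part to the allyl part. O2-C9 breaks. C7-O2 rises to a double bond, and C9-C4 rises to a double bond. C8-C7 drops to a single bond, and C4-C5 drops to a single bond. All of this happens in the same step.

The product is again an open chain. O2 is now a carbonyl oxygen on C7, in a methyl ketone. C9 is now the methylene end of a vinyl group on C5. C5 bears one hydrogen, that vinyl group, the trifluoroacetyl group and the C8 methylene, and it is a stereocentre, drawn with one configuration.

At the calculated saddle point, C8, C7, O2, C9, C4 and C5 form a ring of six atoms, a boat, with the trifluoroacetyl carbonyl s-cis to the reacting C4-C5 double bond.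

On geometries from B3LYP-D3(BJ)/def2-SVP throughout: electronic energies in the gas phase, with barriers from the reactant at its lowest located minimum. 30.0 kcal/mol at B3LYP-D3(BJ)/def2-SVP, 29.5 kcal/mol at B3LYP-D3(BJ)/def2-TZVP: this step's barrier moves by -0.5 kcal/mol between the two. Its class, 2,091 steps computed alike, has a median of -1.3 kcal/mol for that change, with eight of ten from -2.2 kcal/mol to -0.1 kcal/mol: this step lies inside that span. The barrier at B3LYP-D3(BJ)/def2-SVP with the class's median added came within 1.2 kcal/mol of the barrier at B3LYP-D3(BJ)/def2-TZVP in eight of ten or more of these steps: allow for as much on a next step of the class. Held against this step: the sum, 28.7 kcal/mol, lies 0.8 kcal/mol from the barrier at B3LYP-D3(BJ)/def2-TZVP, 29.5 kcal/mol: inside the allowance. This step's barrier is better taken from ωB97M-V/def2-TZVP, which on the same geometries gives 37.5 kcal/mol.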